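In `N#CC[C:4]#[N+:7][S-:5].CC/[CH:9]=[CH:6]/C=O>>CC[C@@H:9]1[S:5][N:7]=[C:4](CC#N)[C@H:6]1C=O`, a cyanomethyl group sits on C4: a methylene carbon that bears a cyano group. C4 is joined by a triple bond to N7, and N7 is bonded to the terminal atom S5. The structure as drawn places a formal positive charge on N7 and a formal negative charge on S5. This molecule is a nitrile sulfide, and its reacting ends are C4 and S5, with N7 between them. The other molecule is an unsaturated aldehyde. C6 bears the formyl group and C9 bears an ethyl group; the two carbons share a double bond, with the formyl and ethyl groups drawn trans. In the product, S5 is bonded to C9 and C4 is bonded to C6, so the carbon with the cyanomethyl group stands next to the carbon with the formyl group, and the sulfur stands next to the carbon with the ethyl group. Counting round the product gives S5, N7, C4, C6 and C9, so a five-membered ring closes, and the nitrogen-sulfur bond of the reactant stays as a ring bond. Two bonds form in the same step, C4-C6 and S5-C9, and no bond breaks as drawn. C6-C9 drops to a single bond. C4-N7, a triple bond in the reactant, stands as a double bond in the product. The product carries no formal charges. C6 and C9 each keep one hydrogen and are stereocentres as drawn. The cyano, formyl and ethyl groups come through the step with their own bonds intact. How high is the barrier of this step?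

Each number in a solvent rests on single points at the gas-phase geometries, in electronic energy at B3LYP-D3(BJ)/def2-SVP, and is set against the gas phase; the barrier is counted from the complex of the two partners; up to 0.5 kcal/mol counts as about the same. The calculation assigns the step a barrier of 9.6 kcal/mol in the gas phase. Acetonitrile raises the barrier by 0.3 kcal/mol in the conductor-like model and raises it by 0.9 kcal/mol in SMD: the first counts as about the same as in the gas phase. Toluene raises the barrier by 0.1 kcal/mol in the conductor-like model and raises it by 0.9 kcal/mol in SMD: the first counts as about the same as in the gas phase. Acetonitrile and toluene leave the barrier about where the other does, 0.2 kcal/mol apart, both in the conductor-like model. Charges are IAO charges. The labelled atoms are C4, the carbon bearing the cyanomethyl group, N7 and S5, the nitrogen and sulfur bonded to it in a chain, and C6 and C9, the alkene carbons bearing the formyl and ethyl groups; at these atoms C4-C6 and S5-C9 form, C6-C9 drops to a single bond, and C4-N7 is drawn triple in the reactant and double in the product. At the transition state the labelled atoms bear about as much charge, signs aside, as at the reactant end of the path. Take 100 steps computed alike whose labelled atoms bear about as much charge, signs aside, at the transition state: acetonitrile in the conductor-like model lowers the barrier in 51 of them, leaves it about the same in 33 and raises it in 16; this step is among the 33 with about the same barrier; in SMD acetonitrile raises this step's barrier.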